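How high is the barrier to turning the amide group in each of these two molecules? Start from the drawings: the first, molecule A, is `c1(ccc(F)c(Cl)c1Cl)NC(Nc1sc(C(C)(C)C)[cH:7][c:2]1[C:5]([N:4]1[CH2:6]CC(NC[CH2:3]1)=O)=[O:1])=O`, and the second, molecule B, is `C1C2(CCN(c3nc(NCc4ccc(cc4Cl)Cl)ccn3)C1)[CH2:8][N:13]([C:12](=[O:10])[c:9]1ncccc1)[CH2:11]C2`. The step, each time, is a rotation around the carbon-nitrogen bond of a tertiary amide. In both drawings the carbonyl carbon carries its oxygen, a carbon of an aromatic ring and a ring nitrogen, and that nitrogen holds two methylene carbons of its own ring. Those two carbons are the atoms to watch. A neural network potential named OrbMol v2 provided both geometries and energies. The surroundings differ. In molecule A, C5 sits on C2 of a thiophene ring; C2 has a ring carbon bearing a urea nitrogen on one side and C7, which carries hydrogen, on the other. N4 belongs to a ring that also contains a second nitrogen and a ring carbonyl. In molecule B, C12 sits on C9 of a pyridine ring, directly beside the ring nitrogen. N13 belongs to a saturated ring joined through a spiro carbon to a piperidine ring, which leads to a pyrimidine ring carrying a dichlorobenzylamino group.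

Take molecule A first, point by point. The side of O1 of molecule A is held by C3 in the first minimum and by C6 in the second minimum. In the first minimum the torsion O1-C5-N4-C3 of molecule A is about 5°, at the transition state 64°, in the second minimum about 140°, and in the first minimum the dihedral angle O1-C5-N4-C6 of molecule A is about -150°, at the transition state -63°, in the second minimum about -5°. In the first minimum C5-N4 of molecule A is 1.36 Å, at the transition state 1.44 Å, in the second minimum 1.37 Å. In the first minimum the sum of the three bond angles at N4 of molecule A is 357°, at the saddle point about 335°, in the second minimum 352°. C5-O1 of molecule A moves from 1.24 Å through 1.23 Å at the saddle to 1.23 Å. At the transition state C3 and C6 of molecule A straddle the carbonyl plane and lean toward O1. A turn about C2-C5 of molecule A comes with the motion: the twist about C2-C5 (zero when flat) of molecule A is about 30° in the first minimum, about 0° at the transition state and about 30° in the second minimum.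

Molecule B follows with its own pair of ring carbons. The side of O10 of molecule B is held by C11 in the first minimum and by C8 in the second minimum. C12-N13 of molecule B is 1.35 Å in the first minimum, 1.42 Å in the transition structure and 1.35 Å in the second minimum. A turn about C12-C9 of molecule B comes with the motion. OrbMol v2 stands in for ωB97M-V/def2-TZVPD. With the geometries read, the energies follow. Barriers count from the starting minimum, in gas-phase electronic energy. The computation returns a saddle point 11.5 kcal/mol above the start for molecule A and a saddle point 22.8 kcal/mol above the start for molecule B. A single starting conformer stands behind each barrier. The end of molecule A lies 2.5 kcal/mol above the start, which leaves 9.0 kcal/mol for the reverse step of molecule A. Each molecule has a single located transition state here, and more may exist. The end of molecule B lies 5.5 kcal/mol above the start. Molecule A passes over a barrier 11.3 kcal/mol lower than that of molecule B. The thiophene ring with its urea arm faces the pyridine ring in this comparison, and each amide nitrogen sits in its own ring. These molecules differ in more than the groups beside the axis.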